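The diazo partner `COC(=O)[CH:7]=[N+:4]=[N-:8]` bears a methyl ester group on C7, and C7 is bonded to N4, which is in turn bonded to the terminal N8. The alkyne `C[C:9]#[C:6]C(F)F` has two different ends: C9 bears a methyl group and C6 a difluoromethyl group. C7 and N8 are the two atoms of the diazo partner that must find new neighbours, and C9 and C6 are the two carbons open to them, which allows two pairings. Path 1 joins C7 to C9 and N8 to C6, as in `COC(=O)[CH:7]=[N+:4]=[N-:8].C[C:9]#[C:6]C(F)F>>COC(=O)[C@@H:7]1[N:4]=[N:8][C:6](C(F)F)=[C:9]1C`. Path 2 joins C7 to C6 and N8 to C9, as in `COC(=O)[CH:7]=[N+:4]=[N-:8].C[C:9]#[C:6]C(F)F>>COC(=O)[C@H:7]1[N:4]=[N:8][C:9](C)=[C:6]1C(F)F`. Each path forms two new bonds and closes a five-membered ring of C7, N4, N8 and the two former alkyne carbons. As drawn, C7-N4 drops to a single bond, and the carbon-carbon triple bond of the alkyne becomes a double bond in the ring. The products differ in what stands beside the ester-bearing C7: its ring neighbour bears the methyl group in `COC(=O)[C@@H:7]1[N:4]=[N:8][C:6](C(F)F)=[C:9]1C` and the difluoromethyl group in `COC(=O)[C@H:7]1[N:4]=[N:8][C:9](C)=[C:6]1C(F)F`, and the carbon bonded to N8 bears the other group.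

From the structures alone, the forecaster reasoned that C7 would be the nucleophilic end of the dipole and N8 its electrophilic end. The forecaster argued that the difluoromethyl group would draw electron density from C6 and would place the largest coefficient of the alkyne's empty orbital on the remote C9. It expected that C7 would go to C9 and that the electron-poor N8 would go to C6. The forecaster thought that a methyl group on C9 would be much less demanding beside the ester on C7 than a difluoromethyl group on C6. The forecaster judged that these two lines of argument would reinforce each other, and it expected that path 1 would have the lower barrier.

What follows is electronic energy at ωB97M-V/def2-TZVP on geometries from B3LYP-D3(BJ)/def2-SVP in the gas phase wherever nothing else is named, with each barrier counted from the complex of the two partners. The blind forecast that path 1 would have the lower barrier does not hold: the barrier in electronic energy above the complex of the two partners at ωB97M-V/def2-TZVP//B3LYP-D3(BJ)/def2-SVP in the gas phase on path 1, 24.8 kcal/mol, and that on path 2, 23.9 kcal/mol, are about the same.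

Each transition state can now be taken in turn. In the optimised structures of both paths the reacting atoms form a ring of five atoms, and the ester group on C7 is s-trans, with the carbonyl oxygen on the side of its bond to C7 away from the double bond C7-N4. For the forming bonds the measure is bond order, and by bond order is meant the Wiberg bond order in the IAO basis, at B3LYP-D3(BJ)/def2-SVP. Path 1 brings C7 to C9 and N8 to C6. C7-C9 has covered 30% of the way to its product bond order at the transition state of path 1, and N8-C6 has covered 26% of the way to its product bond order. Path 2 brings C7 to C6 and N8 to C9. C7-C6 has covered 30% of the way to its product bond order at the transition state of path 2, and N8-C9 has covered 26% of the way to its product bond order.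

As for the gap between the paths, the barrier in electronic energy above the complex of the two partners at ωB97M-V/def2-TZVP//B3LYP-D3(BJ)/def2-SVP in the gas phase of path 2 and that of path 1 lie 0.9 kcal/mol apart, which counts as about the same. Path 2 and path 1 lie too close to name a winner.

The two transition states can also be set side by side in their character. The transition state is early in both paths, and the two paths are about the same in the mean share of their change in bond order that the two forming bonds have made and the synchronicity, all at the transition state. What differs is the arrangement of the two groups on the new ring. Turning to the products, the reaction energy in electronic energy between the minima at the two ends of the path at ωB97M-V/def2-TZVP//B3LYP-D3(BJ)/def2-SVP in the gas phase on path 1, -42.8 kcal/mol, is higher than that on path 2, -44.6 kcal/mol.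

A second pair of barriers comes from the geometry calculation itself, and the reader may set it beside the first. One is a barrier of 23.9 kcal/mol in electronic energy above the complex of the two partners at B3LYP-D3(BJ)/def2-SVP in the gas phase on path 1. The other is a barrier of 22.4 kcal/mol in electronic energy above the complex of the two partners at B3LYP-D3(BJ)/def2-SVP in the gas phase on path 2.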